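Before any numbers, I look at what hangs on the reacting carbons. Here is the step as drawn: `[OH+]=C([CH:2]=[CH2:4])/[C:9](F)=[CH:6]/c1ccccc1>>OC1=[C:9](F)[C@H:6](c2ccccc2)[CH2:4][CH+:2]1`. The central carbon is double-bonded to an oxygen that carries a hydrogen and the formal plus charge. On one side of that carbon sits a plain vinyl group, with C2 next to the centre and C4 as the bare methylene end. On the other side sits C9, which carries the fluorine and is double-bonded to C6. C6 carries the phenyl ring and one hydrogen. The two ends that must meet are therefore a methylene carbon and a phenyl-bearing carbon. C4-C6 forms. C4-C2 drops to a single bond, and so does C9-C6. In the product the formal charge stands on C2, the oxygen is a hydroxyl group, and the fluorine stays on C9, now double-bonded to the hydroxyl-bearing carbon. The drawn product has a five-membered ring.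

As drawn, from left to right, this step is a Nazarov cyclisation.

Anyone planning this step wants a barrier, but which barrier? How high is the climb to the saddle point, from which starting point is it counted, and how far does the figure move when the method changes?

Energies are given in electronic energy at ωB97M-V/def2-TZVP//B3LYP-D3(BJ)/def2-SVP in the gas phase, unless something else is named, and a barrier is counted from the reactant at its lowest located minimum. On that count, closing the ring costs a 21.8 kcal/mol barrier in electronic energy above the reactant at its lowest located minimum at ωB97M-V/def2-TZVP//B3LYP-D3(BJ)/def2-SVP in the gas phase.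

The path itself begins at a minimum of its own. Counted from there, the same saddle point carries a 19.3 kcal/mol barrier in electronic energy above the minimum at the reactant end of the path at ωB97M-V/def2-TZVP//B3LYP-D3(BJ)/def2-SVP in the gas phase.

Next come the same geometries with other methods applied to them. Side by side, the barrier in electronic energy above the reactant at its lowest located minimum in the gas phase, always with the saddle point and the minima on both sides as optimised at B3LYP-D3(BJ)/def2-SVP, comes to 26.2 kcal/mol at B3LYP-D3(BJ)/def2-SVP, 23.1 kcal/mol at M06-2X/6-311+G(d,p), 22.9 kcal/mol at ωB97X-D/def2-SVP, 22.3 kcal/mol at ωB97X-D/def2-TZVP and 21.8 kcal/mol at ωB97M-V/def2-TZVP.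

Each shift can also be read against the method that built the geometries. For the first comparison, going from B3LYP-D3(BJ)/def2-SVP to M06-2X/6-311+G(d,p)//B3LYP-D3(BJ)/def2-SVP, in electronic energy in the gas phase, lowers the barrier, counted from the reactant at its lowest located minimum, by 3.1 kcal/mol. In the second, going from B3LYP-D3(BJ)/def2-SVP to ωB97X-D/def2-SVP//B3LYP-D3(BJ)/def2-SVP, in electronic energy in the gas phase, lowers the barrier, counted from the reactant at its lowest located minimum, by 3.3 kcal/mol. In the third, going from B3LYP-D3(BJ)/def2-SVP to ωB97X-D/def2-TZVP//B3LYP-D3(BJ)/def2-SVP, in electronic energy in the gas phase, lowers the barrier, counted from the reactant at its lowest located minimum, by 3.9 kcal/mol.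

Where does the step lead once the ring is closed?

The step shows a reaction energy in electronic energy between the minima at the two ends of the path at B3LYP-D3(BJ)/def2-SVP in the gas phase that comes to 7.0 kcal/mol.

It also shows a reaction energy in electronic energy between the minima at the two ends of the path at ωB97M-V/def2-TZVP//B3LYP-D3(BJ)/def2-SVP in the gas phase that comes to -0.5 kcal/mol.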